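How far along its path does the saddle point of `Oc1ccc([C:5]2=[CH:2][CH2:7][CH2:6]2)cc1>>Oc1ccc([C:5]([CH:2]=[CH2:7])=[CH2:6])cc1` lie, and does this step go with the other steps of its class?

Begin with the bonds that have to change. C7-C6 breaks. C7-C2 rises to a double bond. C5-C6 rises to a double bond. C2-C5 drops to a single bond. That is the whole list: one bond is lost and three others change their order. No pair of atoms that stands apart in the reactant ends up bonded in the product.

Now the two molecules. The reactant holds a four-membered carbon ring made of C5, C2, C7 and C6, with its double bond between C5 and C2. The product holds an open chain of four carbons, running C6, C5, C2, C7, with a double bond at each end of the chain, which makes it a diene.

As drawn, from left to right, this step is an electrocyclic ring opening of a cyclobutene.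

Next, look at what each of the four carbons bears, going round the ring of the reactant. C5 carries the one substituent on that ring, a benzene ring with a hydroxyl group para to the point of attachment. C2 stands next to C5 and carries one hydrogen. C7 stands next to C2 and is a methylene group. C6 stands next to C5 and is also a methylene group. So the bond that breaks joins two methylene carbons, each with two hydrogens and one further carbon neighbour. C7-C6 shares no atom with C2-C5: it lies across the ring from the double bond. The hydroxyphenyl group sits on C5, an atom bonded directly to C6, one of the two ends of the breaking bond. On the other side, C7 has C2 as its neighbour, and C2 bears hydrogen alone. In the product, C5 still holds the hydroxyphenyl group and is now an inner carbon of the chain, while C6 and C7 are the two methylene ends. No hydrogen moves between carbons, and the benzene ring and its hydroxyl group stand unchanged on both sides of the arrow.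

How far a bond has come means the share that it has made of its change in Wiberg bond order between the path's two ends; energies are electronic, at B3LYP-D3(BJ)/def2-SVP, in the gas phase, counted from the minimum at the reactant end of the path.

The step has a barrier of 35.5 kcal/mol and a reaction energy of -4.3 kcal/mol.

The saddle point in numbers: C7-C6 2.15 Å (bond order 0.62).

42%: so far the breaking bond has come at the saddle point; over 210 steps of the class, computed alike, the median is 45%, and the middle eight tenths run from 41% to 49%: this step lies at the lower edge of that span, within a point of its end.

Halved at the median of their reaction energies, -9.5 kcal/mol, these steps show a median of 46% at the saddle points of the more downhill half and of 43% in the other half: 3 points apart, the more downhill half the further along, but step by step no tie bears it out (a correlation of +0.08 between reaction energy and progress): in this class the two halves do not part clearly; this step is of the less downhill half.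

From class to class: of the 87 classes computed alike, the third whose median reaction energies are the most downhill (-107.9 kcal/mol to -31.5 kcal/mol) has its classes' saddle points at a median of 27%, the middle third 39%, the third at the uphill end (-9.5 kcal/mol to +39.7 kcal/mol) 51%; this step's class, at -9.5 kcal/mol, is of the last third; for related steps textbooks know this direction, the more downhill the earlier the saddle point, as the Hammond postulate; inside this step's own class, as said, the halves do not show it.

In this step's class the bonds have come within 4 points of the class's median in eight of ten or more of the steps: so much to allow for on a next step of the class.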